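The fluoro member: `F[CH2:8]/[CH:9]=[CH:7]\[CH:3]=[CH:11]/[CH:6]=[CH2:1]>>F/[CH:8]=[CH:9]/[CH:7]=[CH:3]\[CH:11]=[CH:6]/[CH3:1]`

The cyclobutyl member: `C1CC([CH2:8]/[CH:9]=[CH:7]\[CH:3]=[CH:11]/[CH:6]=[CH2:1])C1>>C1CC(/[CH:8]=[CH:9]/[CH:7]=[CH:3]\[CH:11]=[CH:6]/[CH3:1])C1`

The two reactions shown share their class: either one, taken from left to right as drawn, is a [1,7]-sigmatropic hydrogen shift.

The single change between the two structures is the group on C8: a fluorine atom in the fluoro member, a cyclobutyl group in the cyclobutyl member. That cyclobutyl group is a four-membered carbon ring joined to the chain through one ring carbon. In both members the left-hand side is an open chain of seven carbons, running C8, C9, C7, C3, C11, C6, C1. C8 is a saturated carbon carrying H8, one further hydrogen and the group; C1 is a terminal methylene carbon. On the right-hand side the chain ends in a methyl group at C1, which now bears the former H8, and C8 carries one hydrogen and the group. H8-C1 is the new bond, and H8-C8 is lost. C8-C9, C7-C3 and C11-C6 each rise to a double bond; C9-C7, C3-C11 and C6-C1 each drop to a single bond. On both sides the group stands directly on C8, an atom whose bonds change: the atom that holds H8 on the left-hand side, at the opposite end of the chain from C1, the atom that holds H8 on the right-hand side.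

What is compared throughout is the electronic reaction energy in the gas phase; for both members the reaction energy is taken between the reactant and the product, each at its lowest located minimum, right-hand side less left-hand side; the structures of reactants and products were optimised once, at B3LYP-D3(BJ)/def2-SVP, and both levels use them; two reaction energies within 1.0 kcal/mol of each other are too close to call; otherwise the more negative one is named as the lower.

At B3LYP/def2-SVP, -4.8 kcal/mol is computed as the reaction energy of the fluoro member, -4.7 kcal/mol as that of the cyclobutyl member, 0.1 kcal/mol from each other: no lower member is named.

The fluoro member's reaction energy at B3LYP-D3(BJ)/def2-SVP amounts to -4.7 kcal/mol, the cyclobutyl member's to -3.4 kcal/mol: a difference of 1.3 kcal/mol, and the fluoro member lies lower.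

On paper, the cyclobutyl member's reaction forwards and the fluoro member's backwards add up to an exchange, whose energy is the cyclobutyl member's reaction energy less the fluoro member's.

The step from B3LYP/def2-SVP to B3LYP-D3(BJ)/def2-SVP changes the reaction energy of the fluoro member by +0.1 kcal/mol and that of the cyclobutyl member by +1.3 kcal/mol; that takes the difference from +0.1 kcal/mol to +1.3 kcal/mol: a change of 1.2 kcal/mol.

Within the class (164 counted pairs from 66 reactions), a pair's difference changes by a median of 0.3 kcal/mol, against 1.1 kcal/mol for a reaction energy alone, both as sizes; in eight pairs out of ten the change is 0.7 kcal/mol or less; 92 pairs can be ranked at B3LYP/def2-SVP, and at B3LYP-D3(BJ)/def2-SVP the ranking is unchanged in 82, reversed in none and lost, as too close, in 10; the pairs counted for the class include this pair.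

Given a further pair from this class, the difference at B3LYP-D3(BJ)/def2-SVP can be put equal to the one at B3LYP/def2-SVP, a rule that is off by 0.7 kcal/mol or less eight times out of ten; the lower member stays the lower in 82 of 92 pairs that can be ranked; a difference changes by 0.3 kcal/mol in the median, a reaction energy on its own shifts by 1.1 kcal/mol: at least twice as much; agreement between the two settings is counted; the accuracy of either level is a separate matter.

This pair's own difference changes by 1.2 kcal/mol between the two settings, outside the rule's 0.7 kcal/mol; no ranking can be given at B3LYP/def2-SVP; at B3LYP-D3(BJ)/def2-SVP the fluoro member is the lower.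

How often such an estimate holds was counted on some computed cases of the class; for further cases it may hold less often.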